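The isopropyl member: `CC(C)[N+:2]([BH3-:3])=[C:5](C)C>>CC(C)[N:2]([BH2:3])[CH:5](C)C`. The tert-butyl member: `CC(C)(C)[N+:2]([BH3-:3])=[C:5](C)C>>CC(C)(C)[N:2]([BH2:3])[CH:5](C)C`.

Taken from left to right as drawn, the one reaction is a hydride shift from boron to carbon in the Lewis adduct of a borane and an imine and so is the other.

Same in both members: B3 sits on N2, and C5 carries two methyl groups. On the left-hand side, each member is an adduct with a formal plus charge on N2 and a formal minus charge on B3. N2 and C5 are joined by a double bond there, and B3 holds three hydrogens, H3 among them. On the right-hand side, both molecules are neutral with no formal charges, B3 holds two hydrogens, and C5 holds the former H3. The bond changes are common to both members: H3-C5 forms, B3-H3 breaks, and C5-N2 drops to a single bond. On the right-hand side, C5, its two methyl groups and H3 make up an isopropyl group on N2. The one changed group is the other group on N2: isopropyl in the isopropyl member, tert-butyl in the tert-butyl member. On each side it sits directly on N2, an atom whose bonds change.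

The same structures, those optimised in the gas phase, are used in both media; for both members the reaction energy is taken between the reactant and the product, each at its lowest located minimum, right-hand side less left-hand side; lower means more negative or less positive, and a lower member is named only where the two differ by more than 1.0 kcal/mol; neither the kind of energy nor the level changes: each number is an electronic reaction energy at B3LYP-D3(BJ)/def2-SVP.

Taken in the gas phase, the reaction energy is -23.5 kcal/mol in the isopropyl member's case and -30.1 kcal/mol in the tert-butyl member's: a difference of 6.6 kcal/mol, and the tert-butyl member lies lower.

The isopropyl member has a reaction energy of -20.0 kcal/mol in a conductor-like polarizable continuum model of toluene, the tert-butyl member one of -26.6 kcal/mol; the two differ by 6.6 kcal/mol, with the tert-butyl member the lower.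

On paper, the tert-butyl member's reaction forwards and the isopropyl member's backwards add up to an exchange, whose energy is the tert-butyl member's reaction energy less the isopropyl member's.

From the gas phase to the conductor-like model of toluene, +3.5 kcal/mol is the shift of the isopropyl member's reaction energy and +3.5 kcal/mol that of the tert-butyl member's; the difference is -6.6 kcal/mol both times: unchanged to the tenth.

Within the class (115 counted pairs from 80 reactions), this change of medium shifts a reaction energy by 3.0 kcal/mol and the difference within a pair by 0.4 kcal/mol, median sizes; in eight pairs out of ten the difference changes by at most 0.6 kcal/mol; a lower member is named in the gas phase in 79 pairs; in the conductor-like model of toluene that member stays lower in 72, gives way in none, and the call is too close in 7; this pair was itself counted.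

If the pair is a new one of this class, the difference in the gas phase is kept as the estimate in the conductor-like model of toluene, with 0.6 kcal/mol either way covering eight cases out of ten; the ranking is kept in 72 of 79 ranked pairs; one reaction energy alone shifts by 3.0 kcal/mol in the median, at least double the 0.4 kcal/mol of a difference; what is measured is the change of medium, not the error of the continuum model.

The rule holds exactly here: the difference is the same to the tenth at both settings; the ranking is the same both times: the tert-butyl member lies lower in the gas phase and in the conductor-like model of toluene.

How often such an estimate holds was counted on some computed cases of the class; for further cases it may hold less often.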